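`CO[C:5]1=[CH:6][CH:8]=[CH:1]C1.C[C:3]#[C:4]C#N>>CO[C@@:5]12C[C@@H:1]([CH:8]=[CH:6]1)[C:3](C)=[C:4]2C#N`

`CC[C:5]1=[CH:6][CH:8]=[CH:1]C1.C[C:3]#[C:4]C#N>>CC[C@@:5]12C[C@@H:1]([CH:8]=[CH:6]1)[C:3](C)=[C:4]2C#N`

The two reactions drawn here belong to one class: read from left to right, each is a Diels-Alder reaction with an alkyne as the dienophile.

In both the methoxy member and the ethyl member the dienophile is the same alkyne: C3 and C4 are joined by the triple bond, C3 carries a methyl group and C4 carries a cyano group. The diene in each member is a cyclopentadiene. Its five-membered ring holds C5, C6, C8, C1 and one methylene carbon that links C1 back to C5, with double bonds at C5-C6 and C8-C1. Two bonds form in each reaction, C5-C4 and C1-C3, and no bond breaks. C5-C6 and C8-C1 each drop to a single bond, C6-C8 rises to a double bond, and C4-C3 drops from a triple to a double bond. The one group that is changed stands on C5: a methoxy group in the methoxy member, an ethyl group in the ethyl member. C5 is a diene terminus that gains a bond, so the changed group sits directly on a reacting atom. Each product is bicyclic: a six-membered ring of C5, C6, C8, C1, C3 and C4, bridged across C1 and C5 by the methylene carbon.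

Every barrier below is an electronic energy at B3LYP-D3(BJ)/def2-SVP; one set of geometries, from the gas phase, serves both media; the zero of both barriers is the separated molecules; a gap is called only where it is larger than 1.0 kcal/mol.

In the gas phase the barrier is 9.7 kcal/mol for the methoxy member and 11.8 kcal/mol for the ethyl member: the methoxy member has the lower barrier, by 2.1 kcal/mol.

In a conductor-like polarizable continuum model of acetonitrile one finds a barrier of 9.1 kcal/mol for the methoxy member and of 11.6 kcal/mol for the ethyl member; the gap is 2.5 kcal/mol, and the lower barrier is the methoxy member's.

With the change of medium the methoxy member's barrier moves by -0.6 kcal/mol and the ethyl member's by -0.2 kcal/mol; the gap between the two, counted as the ethyl member's barrier less the methoxy member's, changes from +2.1 kcal/mol to +2.5 kcal/mol, by 0.4 kcal/mol.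

Among 195 counted pairs that 214 reactions of the class form, a single barrier moves by a median of 0.7 kcal/mol, the gap of a pair by a median of 0.5 kcal/mol, signs left aside; eight of ten gaps stay within 0.9 kcal/mol; taken over the 122 pairs whose gap is called in the gas phase: the same order in the conductor-like model of acetonitrile in 108, the other order in none, too close to call in 14; the class's count takes in this pair too.

Turning to a further pair of the class, what the gap is in the gas phase serves as the estimate in the conductor-like model of acetonitrile, and eight of ten stay within 0.9 kcal/mol of that; the barriers themselves move somewhat further: 0.7 kcal/mol in the median against 0.5 kcal/mol, less than twice as far; how true the continuum model is lies outside these numbers.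

For this pair the gap's move is 0.4 kcal/mol: within the 0.9 kcal/mol that covers eight cases of ten; the order of the two holds, with the methoxy member the lower in the gas phase as in the conductor-like model of acetonitrile.

How often such an estimate holds was counted on some computed cases of the class; for further cases it may hold less often.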